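The forecaster thought at once of an acetyl group that wanders. I follow that thought before I look at any number. The starting molecule is `C[C:2](=O)[CH2:1][C:8]#[N:7]`. The product is `C[C:2](=O)[N:7]=[C:8]=[CH2:1]`. C2 is the carbonyl carbon, and it carries a methyl group and an oxygen on both sides of the arrow. C1 is the methylene carbon next to it. C8 and N7 are the cyano group. I read off the changes. C2-C1 breaks. C2-N7 forms. C2 lets go of one end of the chain C1, C8, N7 and takes hold of the other end. The four reacting atoms close a ring of four at the saddle point.

Now the forecaster's reasoning. The forecaster pictured C2 bridging across the three-atom chain. It reasoned that a four-atom ring gives poor overlap between the migrating carbon and the nitrogen. It reasoned that the cyano group would have to bend on its way to the cumulated product. The forecaster concluded that the barrier should be large for a shift of this kind. It thought that the carbonyl group would give some relief. In the forecaster's view, the nitrogen would attack the carbonyl carbon while C1 would leave as something like a carbanion. The forecaster judged the product to be the costlier end of the path. It therefore expected the transition state to lie late. The new bond to nitrogen should then be close to made, and the old carbon-carbon bond should be clearly stretched. I leave the forecast there.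

I turn to the geometry. I start with the ends of the path. The calculation gives C2-C1 measuring 1.55 Å at the reactant end of the path. It gives C2-N7 measuring 1.42 Å at the product end of the path. Those are my reference lengths for the two bonds. At the saddle point the calculation shows 2.05 Å for C2-N7 and 2.33 Å for C2-C1 at the transition state. The mode that carries the molecule across has a single imaginary frequency of 534i cm-1. Which stretch does it hold? The calculation says that of the stretching of the two forming and breaking bonds in the imaginary mode, C2-N7 makes up 56%.

Next question: how far has each bond changed? I need a convention here: the charges are IAO charges and the bond orders are of Wiberg's kind, in the IAO basis, at B3LYP-D3(BJ)/def2-SVP. The calculation finds C2-N7 with a bond order of 0.29 at the transition state and C2-C1 with a bond order of 0.26. The chain itself shows C1-C8 with a bond order of 1.36 and C8-N7 with a bond order of 2.29. In terms of progress, C2-C1 has covered 75% of the way to its product bond order. For the other bond, C2-N7 has covered 27% of the way to its product bond order. On the sequence, along the path C2-N7 lags behind C2-C1. On the average, the two forming and breaking bonds have made 51% of their change in bond order on average at the transition state. The calculation also gives a synchronicity of 0.52 at the transition state. As for the shape of the path, the path runs in one stage.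

I check the charges too. The forecaster spoke of a carbanion-like C1, and I want the numbers for that atom. The calculation puts -0.33 e on C1 at the reactant end of the path, and then -0.48 e on C1 at the transition state. For the migrating carbon it puts 0.40 e on C2 at the reactant end of the path, and then 0.49 e on C2 at the transition state.

Now the energies. I fix the convention once: unless something else is named, an energy here is an electronic energy at ωB97M-V/def2-TZVP on geometries from B3LYP-D3(BJ)/def2-SVP in the gas phase, and a barrier is counted from the minimum at the reactant end of the path. How high is the saddle point? The calculation finds that on this one geometry the barrier in electronic energy above the minimum at the reactant end of the path in the gas phase comes to 63.8 kcal/mol at B3LYP-D3(BJ)/def2-SVP, 64.7 kcal/mol at M06-2X/def2-TZVP and 65.9 kcal/mol at ωB97M-V/def2-TZVP. And the far end of the path? There the calculation gives a reaction energy of 20.4 kcal/mol in electronic energy between the minima at the two ends of the path at ωB97M-V/def2-TZVP//B3LYP-D3(BJ)/def2-SVP in the gas phase.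

I go through the guesses one by one. On the height of the saddle point: the blind forecast of 52.0 kcal/mol for the barrier in electronic energy above the minimum at the reactant end of the path at ωB97M-V/def2-TZVP//B3LYP-D3(BJ)/def2-SVP in the gas phase came out 13.9 kcal/mol too low. On the forming bond: the blind forecast of 1.85 Å for C2-N7 at the transition state came out 0.20 Å too short. On the breaking bond: the forecast of 2.10 Å for C2-C1 came out 0.23 Å too short. On where the saddle point lies along the path: the blind forecast that the transition state would be late does not hold: the saddle point is central.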